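A: Start with what is drawn. The reactant `C[C@H]1[NH:2][C@H:8]1[CH2:9][CH:3]=[O:4]` holds a three-membered ring made of N2, C8 and a carbon that bears a methyl group. C8 carries the methylene C9, and C9 carries the aldehyde carbon C3 with its hydrogen H3 and its oxygen O4.

B: And the nitrogen has one hydrogen of its own. What comes out at the other end?

A: Two molecules: `[O+:4]#[C-:3]` and the amine `C[C@@H]([NH2:2])[CH:8]=[CH2:9]`. The whole change is `C[C@H]1[NH:2][C@H:8]1[CH2:9][CH:3]=[O:4]>>[O+:4]#[C-:3].C[C@@H]([NH2:2])[CH:8]=[CH2:9]`.

B: Then list the bonds.

A: N2-H3 forms. C3-H3 breaks, N2-C8 breaks, and C9-C3 breaks. C8-C9 rises to a double bond, C3-O4 rises to a triple bond, and C3 leaves with O4 alone.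

B: H3 travels from the aldehyde carbon to the ring nitrogen, the ring opens at C8, and C3 is cut off from C9. Which atoms form the ring at the saddle point?

A: Five of the six named atoms: N2, H3, C3, C9 and C8. O4 stands outside that ring, and so does its bond to C3.

B: My questions, then. Does all this happen in one go or with a stop on the way? Where on the path does the transition state lie? How high is it? And what do the four forming and breaking bonds look like there?

A: On the course of the path, the path has a single stage.

B: Before any number, give me the conventions.

A: For what follows, energies are given in electronic energy at B3LYP-D3(BJ)/def2-SVP in the gas phase, unless something else is named, and a barrier is counted from the minimum at the reactant end of the path. Also, the bond orders are of Wiberg's kind, in the IAO basis and the charges are IAO charges.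

B: Good. Where is the top?

A: In the calculation, the transition state lies at 40% of the stretch of the path in which the bonds change. Seen from the bonds themselves, judged by how far the bond changes have come, the transition state is central.

B: Then look at the molecule there. I want H3 between its two partners, the opening ring bond, and the link from C9 to C3.

A: 40% into the stretch of the path in which the bonds change, the electronic energy at B3LYP-D3(BJ)/def2-SVP in the gas phase stands at 51.4 kcal/mol above the minimum at the reactant end of the path; N2-H3 is 1.35 Å long (bond order 0.41), C3-H3 is 1.35 Å long (0.51), N2-C8 is 2.05 Å long (0.48), C9-C3 is 1.79 Å long (0.64).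

B: What of the two bonds to H3, one against the other?

A: N2-H3 and C3-H3 are about equally far along at the transition state.

B: And the height of the climb as a barrier?

A: The optimised path has a barrier of 51.4 kcal/mol in electronic energy above the minimum at the reactant end of the path at B3LYP-D3(BJ)/def2-SVP in the gas phase. A single-point energy on the same geometries yields a barrier of 58.5 kcal/mol in electronic energy above the minimum at the reactant end of the path at ωB97M-V/def2-TZVP//B3LYP-D3(BJ)/def2-SVP in the gas phase.

B: Now follow each bond along the stretch. Where does each reach its midpoint?

A: For the hydrogen, N2-H3 is half changed at 41% of the stretch of the path in which the bonds change, and C3-H3 is half changed at 41% of that stretch. For the two bonds among the heavy atoms, N2-C8 is half changed at 39% of that stretch, and C9-C3 is half changed at 49% of that stretch.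

B: Last, the product end of the stretch. What to look at there is the distance of C3 from C9 and from H3, the gap between N2 and C8, and what the new bond at nitrogen has become.

A: 99% into the stretch of the path in which the bonds change, the electronic energy at B3LYP-D3(BJ)/def2-SVP in the gas phase stands at 8.3 kcal/mol above the minimum at the reactant end of the path; N2-H3 is 1.02 Å long (bond order 0.87), C3-H3 is 2.03 Å long (0.06), N2-C8 is 2.38 Å long (0.06), C9-C3 is 2.42 Å long (0.10).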